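`C1C[C:3](=[O+:5][BH3-:1])C1`

Two ring methylene groups sit on C3, the carbonyl carbon of the adduct in `C1C[C:3](=[O+:5][BH3-:1])C1>>C1C[CH:3]([O:5][BH2:1])C1`, and the carbonyl oxygen O5 carries the boron atom B1, which bears H1 and two further hydrogens. The reactant is the Lewis adduct of cyclobutanone and borane, drawn with a positive formal charge on O5 and a negative one on B1. The ring of the ketone holds four carbon atoms. The atoms B1, O5 and C3 form a chain, with H1 at its boron end, and C3 carries three neighbours in the adduct: the two methylene carbons and O5. In this step H1 passes from boron to carbon: the B1-H1 bond breaks, the new H1-C3 bond forms, and C3-O5 drops to a single bond. In the neutral product, C3 bears the former H1 beside O5, and B1 bears two hydrogens and O5.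

For this reaction's class there is a card (a summary in numbers, counted over reactions of one class), made from 44 reactions that we computed ourselves; as drawn, each is a hydride shift from boron to carbon in the Lewis adduct of a borane and a carbonyl compound; without exception they start from the adduct of formaldehyde, an aldehyde whose formyl group stands on a saturated carbon, methyl glyoxylate, or a ketone, and borane or dimethylborane, and have their barrier counted from that adduct, not from the free reactants. All energies here are electronic, at ωB97M-V/def2-TZVP//B3LYP-D3(BJ)/def2-SVP in the gas phase, and a barrier is measured from the minimum at the reactant end of the path. The card's barriers: median 13.2 kcal/mol; eight in ten from 11.0 kcal/mol to 14.8 kcal/mol. Estimating each member by the median of all the others gives a mean absolute error of 1.1 kcal/mol, and 82% of the members come out within two kcal/mol. The estimate for this reaction is 13.2 kcal/mol: the median of the members beside it. The barrier that the calculation finds for this reaction is 13.7 kcal/mol. Among the card's barriers this one lies inside the span that holds eight of ten. The estimate stands 0.5 kcal/mol too low, which is smaller than the 1.1 kcal/mol that the card errs by on the mean. At the saddle point, for H1-C3 the card's middle eight tenths run from 1.95 Å to 2.12 Å, the card's estimate is 2.06 Å, the calculated length 2.06 Å; for B1-H1 the card's middle eight tenths run from 1.24 Å to 1.26 Å, the card's estimate is 1.24 Å, the calculated length 1.24 Å.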